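`[CH3:3][OH:1].C[C:8](C)=[N:4]c1c(F)c(F)c(F)c(F)c1F>>[CH2:3]=[O:1].C[CH:8](C)[NH:4]c1c(F)c(F)c(F)c(F)c1F`

`[CH3:3][OH:1].C[C:8](C)=[N:4]c1cccnc1>>[CH2:3]=[O:1].C[CH:8](C)[NH:4]c1cccnc1`

The two reactions drawn here belong to one class: read from left to right, each is an uncatalysed transfer of two hydrogens from an alcohol to an imine.

One thing separates the two drawings: the ring on N4. In the pentafluorophenyl member, N4 carries a six-membered carbon ring with a fluorine on each of its five free ring positions. In the 3-pyridyl member, N4 carries a pyridine ring, joined through a ring carbon that has one further carbon between it and the ring nitrogen. This ring sits directly on a reacting atom, as N4 gains a bond to the former H1, and C8, the other imine atom that reacts, is the next atom along from N4.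

All the rest is shared. The alcohol is methanol: C3 bears three hydrogens, H3 among them, and O1 bears H1. The imine carbon C8 carries two methyl groups and is double-bonded to N4. Two bonds break, H3-C3 and O1-H1, and two form, H3-C8 and H1-N4. C3-O1 rises to a double bond and C8-N4 drops to a single bond. The ring on N4 has no bond of its own that forms or breaks.

Methanol ends as formaldehyde. The imine ends as a secondary amine, in which N4 bears the former H1, its ring and C8, and C8 bears the former H3 and the two methyl groups.

All barriers here come from one level, B3LYP-D3(BJ)/def2-SVP, in the gas phase; the zero of both barriers is the separated molecules; two barriers that lie 1.0 kcal/mol or less apart count as too close to call; one set of geometries, from B3LYP-D3(BJ)/def2-SVP, serves both kinds of energy, and the harmonic frequencies come from there too; the free energies are for 298.15 K, each molecule taken as an ideal gas at 1 atm; from two separated molecules a barrier in free energy also counts the free motion that is lost when the two move as one at the saddle point, which the electronic energy leaves out.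

In electronic energy the barrier is 23.5 kcal/mol for the pentafluorophenyl member and 19.2 kcal/mol for the 3-pyridyl member, a gap of 4.3 kcal/mol with the 3-pyridyl member as the lower.

In free energy, the pentafluorophenyl member has a barrier of 34.4 kcal/mol and the 3-pyridyl member one of 31.4 kcal/mol: the 3-pyridyl member has the lower barrier, by 3.0 kcal/mol.

The pentafluorophenyl member's barrier moves by +10.9 kcal/mol from electronic energy to free energy, the 3-pyridyl member's by +12.2 kcal/mol; the gap, the 3-pyridyl member's barrier less the pentafluorophenyl member's, goes from -4.3 kcal/mol to -3.0 kcal/mol: a move of 1.3 kcal/mol.

For the 192 pairs counted in this class, which 189 reactions make up, the same change of the kind of energy moves a barrier by 10.4 kcal/mol in the median and a pair's gap by 0.4 kcal/mol, sizes without sign; eight of ten gaps move by 1.0 kcal/mol or less; of the 103 pairs whose gap is called in electronic energy, the order in free energy is the same in 88, the reverse in none and too close to call in 15; this pair is one of those counted.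

If a further pair of this class is in question, carry the gap over from electronic energy to free energy unchanged and allow 1.0 kcal/mol, which covers eight cases of ten; a barrier by itself moves by 10.4 kcal/mol in the median, at least twice as far as a gap (0.4 kcal/mol); what is counted is what the change of the kind of energy does to a pair's gap, not the error of the harmonic treatment.

This pair's gap moves by 1.3 kcal/mol, beyond the allowance of 1.0 kcal/mol; the order of the two holds, with the 3-pyridyl member the lower in electronic energy as in free energy.

How often such an estimate holds was counted on some computed cases of the class; for further cases it may hold less often.

Outside that comparison, on the same geometries, the more reliable ωB97M-V/def2-TZVP gives electronic barriers of 34.8 kcal/mol for the pentafluorophenyl member and 30.6 kcal/mol for the 3-pyridyl member.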